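How high is the barrier of the step below at each level of theory, and how far does each value lie from the value at the level where the geometry was found?

The step as drawn is `C[C:5](C)=[N+:9]=[N-:2].N#CC[N:6]=[CH2:7]>>C[C:5]1(C)[N:9]=[N:2][N:6](CC#N)[CH2:7]1`. C5 carries two methyl groups and is double-bonded to N9, which bears the formal positive charge, and the terminal N2 bears the formal negative charge. In the other molecule, N6 carries the cyanomethyl group and is double-bonded to C7, a methylene end. The step drawn here, read from left to right, is a 1,3-dipolar cycloaddition of a diazo compound to an imine. C5-C7 and N2-N6 form in the same step, and C7-N6 and C5-N9 each drop to a single bond. The product holds a five-membered ring of C5, N9, N2, N6 and C7. At the saddle point the reacting atoms form a ring of five atoms.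

The saddle point and the minima on both sides were optimised at B3LYP-D3(BJ)/def2-SVP, and every other level is a single point on those geometries. What barrier does each level give, and what reaction energy? Unless something else is named, barriers are counted from the separated molecules and given in electronic energy, in the gas phase, at B3LYP-D3(BJ)/def2-SVP. The geometry's own level yields a 5.6 kcal/mol barrier in electronic energy above the separated molecules at B3LYP-D3(BJ)/def2-SVP in the gas phase. The first single point yields a 13.8 kcal/mol barrier in electronic energy above the separated molecules at B3LYP/def2-SVP//B3LYP-D3(BJ)/def2-SVP in the gas phase. The second brings a 4.7 kcal/mol barrier in electronic energy above the separated molecules at PBE0-D3(BJ)/def2-SVP//B3LYP-D3(BJ)/def2-SVP in the gas phase. The third brings a 10.0 kcal/mol barrier in electronic energy above the separated molecules at M06-2X/def2-TZVP//B3LYP-D3(BJ)/def2-SVP in the gas phase.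

Now the two sides of the step, with the ring of the product closed. The geometry's own level has a reaction energy of -31.5 kcal/mol in electronic energy between the separate, relaxed molecules of the two sides at B3LYP-D3(BJ)/def2-SVP in the gas phase. The first single point has a reaction energy of -25.0 kcal/mol in electronic energy between the separate, relaxed molecules of the two sides at B3LYP/def2-SVP//B3LYP-D3(BJ)/def2-SVP in the gas phase. Next comes a reaction energy of -40.0 kcal/mol in electronic energy between the separate, relaxed molecules of the two sides at PBE0-D3(BJ)/def2-SVP//B3LYP-D3(BJ)/def2-SVP in the gas phase. The third single point has a reaction energy of -31.3 kcal/mol in electronic energy between the separate, relaxed molecules of the two sides at M06-2X/def2-TZVP//B3LYP-D3(BJ)/def2-SVP in the gas phase.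

What remains is the distance of each barrier from the one at the geometry's own level, taken in the same order. At B3LYP-D3(BJ)/def2-SVP, in electronic energy, the D3(BJ) dispersion term lowers the barrier, counted from the separated molecules, by 8.2 kcal/mol. For the next level, in electronic energy in the gas phase, the change from B3LYP-D3(BJ)/def2-SVP to PBE0-D3(BJ)/def2-SVP//B3LYP-D3(BJ)/def2-SVP moves the barrier, counted from the separated molecules, by 0.9 kcal/mol: the two values count as about the same. For the remaining level, in electronic energy in the gas phase, the change from B3LYP-D3(BJ)/def2-SVP to M06-2X/def2-TZVP//B3LYP-D3(BJ)/def2-SVP raises the barrier, counted from the separated molecules, by 4.4 kcal/mol.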